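The case joins two small molecules, `N[CH:8]=O` and `N/[CH:2]=[CH:7]\O`, to give `N[CH2:2][C@H:7](O)[C:8](N)=O`. In the formamide the carbon C8 carries an amino group, a carbonyl oxygen and the hydrogen H8. In the second molecule the two alkene carbons each carry one heteroatom group: an amino group stands on C2 and a hydroxyl group on C7. The drawn structures fix what must happen. C8-C7 forms, H8-C2 forms, and C8-H8 breaks, while C7-C2 drops to a single bond. The reacting atoms H8, C2, C7 and C8 make up a ring of four atoms at the transition state.

From these structures alone a forecaster set out a sequence. The forecaster reasoned that the amino and hydroxyl groups would push electron density into the alkene, so that C7 should attack C8. It reasoned that the carbon-carbon bond would therefore advance at the outset, and that the hydrogen would then migrate to C2 as a hydride. The path was accordingly expected to run in two stages through one transition state. The forecaster judged the hydrogen transfer to be the demanding part, so the transition state should be late. Within the transfer the forecaster thought that the hydrogen would have to leave C8 before settling on C2, so that loss of the old bond should precede gain of the new one. The forecaster argued that the four-membered arrangement would be costly, but it expected help from the substituents to keep the barrier down.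

Two conventions are needed before the path is followed. Throughout, by bond order is meant the Wiberg bond order in the IAO basis. As to energies, energies are given in electronic energy at B3LYP-D3(BJ)/def2-SVP in the gas phase, unless something else is named, and a barrier is counted from the complex of the two partners.

The place to look at the start of the stretch is the separation between the two carbons that are to be joined, together with the position of H8. In the calculation, 1% into the stretch of the path in which the bonds change, the electronic energy at B3LYP-D3(BJ)/def2-SVP in the gas phase stands at 19.6 kcal/mol above the complex of the two partners; H8-C2 is 2.50 Å long (bond order 0.00), C8-C7 is 2.28 Å long (0.14), C8-H8 is 1.11 Å long (0.89).

What to look at next is the hydrogen and its two carbon neighbours, at the top of the profile. There, 72% into that stretch the energy stands at 54.5 kcal/mol; H8-C2 is 1.80 Å long (bond order 0.21), C8-C7 is 1.58 Å long (0.85), C8-H8 is 1.29 Å long (0.62). This top point corresponds to a barrier in electronic energy above the complex of the two partners at B3LYP-D3(BJ)/def2-SVP in the gas phase that comes to 54.5 kcal/mol. A single-point energy on the same geometry yields a barrier in electronic energy above the complex of the two partners at ωB97M-V/def2-TZVP//B3LYP-D3(BJ)/def2-SVP in the gas phase that comes to 54.8 kcal/mol. On the height of the climb, the blind forecast of 36.0 kcal/mol for the barrier in electronic energy above the complex of the two partners at B3LYP-D3(BJ)/def2-SVP in the gas phase came out 18.5 kcal/mol too low.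

Where does this point lie relative to the bond changes? The blind forecast that the transition state would be late does not hold: judged by how far the bond changes have come, the transition state is central.

Do the bonds change one after the other? For the carbon-carbon bond and the new bond to hydrogen, along the path C8-C7 changes before H8-C2. With regard to the old bond of that hydrogen, along the path C8-H8 lags behind C8-C7. Within the hydrogen transfer itself, the blind forecast that C8-H8 would change before H8-C2 along the path does not hold: along the path C8-H8 and H8-C2 change together. Finally, as to the form of the path as a whole, the forecast that the path would run in two stages does not hold: the path runs in one stage.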